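`COC(=O)O[C:4]1=[CH:6][C@:9](C)([C:5](=O)OC)[CH:1]=[CH:3]1>>COC(=O)O[C:4]1=[CH:3][CH:1]=[C:9](C)[C@H:6]1[C:5](=O)OC`

`CO[C:5](=O)[C@@:9]1(C)[CH:1]=[CH:3][C:4](c2cc(F)cc(F)c2)=[CH:6]1>>CO[C:5](=O)[C@H:6]1[C:9](C)=[CH:1][CH:3]=[C:4]1c1cc(F)cc(F)c1`

The pair shown is made of two reactions of a single class: from left to right as drawn, a [1,5]-sigmatropic shift of an acyl group around a cyclopentadiene ring each time.

One change separates the two structures: the group on C4 is a methoxycarbonyloxy group in the methoxycarbonyloxy member, tied to C4 through an oxygen, and a 3,5-difluorophenyl group in the 3,5-difluorophenyl member, tied to C4 through an aryl carbon. The labels serve for both reactions at once. Left-hand side, both members: a cyclopentadiene ring whose saturated carbon, C9, carries a methyl group and a methyl ester, with C5 as the ester's carbonyl carbon. Right-hand side, both members: an isomer of that ring, where C9 carries the methyl group alone and C6 carries the ester beside its hydrogen. The bond changes are the same in the two reactions. C5-C6 forms and C5-C9 breaks. Around the ring, C9-C1 rises to a double bond and C4-C3 rises to a double bond, while C6-C4 drops to a single bond and C3-C1 drops to a single bond. The changed group sits on C4 on both sides, so it stands on an atom whose ring bonds change. C4 is also bonded to C6, one end of the new bond. C9, the ring end of the lost bond, lies two bonds from C4 through C6.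

Reactants and products keep the structures optimised at B3LYP-D3(BJ)/def2-SVP, at whichever level their energy is computed; right-hand side less left-hand side, taken between the reactant and the product, each at its lowest located minimum: that is either member's reaction energy; lower means further towards the negative; at 1.0 kcal/mol or less apart, two reaction energies are too close to call; gas phase and electronic energy are common to the four reaction energies.

For the reaction energy at M06-2X/def2-TZVP the calculation returns -3.0 kcal/mol for the methoxycarbonyloxy member and -4.6 kcal/mol for the 3,5-difluorophenyl member: the 3,5-difluorophenyl member is lower in reaction energy by 1.6 kcal/mol.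

The methoxycarbonyloxy member has a reaction energy of -2.9 kcal/mol at ωB97M-V/def2-TZVP, the 3,5-difluorophenyl member one of -4.4 kcal/mol; the two differ by 1.5 kcal/mol, with the 3,5-difluorophenyl member the lower.

The 3,5-difluorophenyl member's reaction energy less the methoxycarbonyloxy member's equals the energy of an exchange on paper, in which the 3,5-difluorophenyl member's reaction runs forwards and the methoxycarbonyloxy member's backwards.

From M06-2X/def2-TZVP to ωB97M-V/def2-TZVP, +0.1 kcal/mol is the shift of the methoxycarbonyloxy member's reaction energy and +0.2 kcal/mol that of the 3,5-difluorophenyl member's; the difference was -1.6 kcal/mol and becomes -1.5 kcal/mol: a change of 0.1 kcal/mol.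

In this class, where 155 pairs of 129 reactions are counted, the median shift of a reaction energy is 0.2 kcal/mol in size, the median change of a difference 0.1 kcal/mol; eight in ten differences change by 0.3 kcal/mol or less; of 61 pairs with a lower member at M06-2X/def2-TZVP, that member is still the lower at ωB97M-V/def2-TZVP in 58, the other one in none, and the call is too close in 3; that count includes this pair.

For one more pair from the class, the difference at M06-2X/def2-TZVP serves as the estimate at ωB97M-V/def2-TZVP, to within 0.3 kcal/mol eight times out of ten; the lower member stays the lower in 58 of 61 pairs that can be ranked; single reaction energies are shifted at least twice as much, 0.2 kcal/mol against 0.1 kcal/mol in the median; agreement between the two settings is counted; the accuracy of either level is a separate matter.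

The rule, applied to this pair, misses by 0.1 kcal/mol, within the 0.3 kcal/mol allowed; the ranking is the same both times: the 3,5-difluorophenyl member lies lower at M06-2X/def2-TZVP and at ωB97M-V/def2-TZVP.

How often such an estimate holds was counted on some computed cases of the class; for further cases it may hold less often.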